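`N#Cc1ccc([C@@H:5]([CH:7]=[CH2:9])[S:6][C:3]#[N:8])cc1`

A benzene ring with a cyano group in the para position sits on C5 in `N#Cc1ccc([C@@H:5]([CH:7]=[CH2:9])[S:6][C:3]#[N:8])cc1>>N#Cc1ccc(/[CH:5]=[CH:7]\[CH2:9][N:8]=[C:3]=[S:6])cc1`; C5 also carries one hydrogen, the vinyl unit C7-C9 and the sulfur S6, and S6 is joined to C3, which ends in the nitrogen N8 of the thiocyanate group. As drawn, from left to right, this step is a [3,3]-sigmatropic rearrangement of an allylic cyanate or thiocyanate to an isocyanate or isothiocyanate. The reactant is an allylic thiocyanate: C5 bears four different groups and is a stereocentre as drawn, C7 carries one hydrogen, and C9 is the methylene end of the carbon-carbon double bond. The product is an allylic isothiocyanate, with the nitrogen N8 on the methylene carbon C9 and the ring on the far end of the three-carbon chain. N8-C9 is the new bond on the product side, a carbon-nitrogen single bond. S6-C5 is gone, and with it the stereocentre at C5, which carries one hydrogen, the ring and a double bond to C7 in the product. C5-C7 rises to a double bond, and C7-C9 drops to a single bond. C3-S6 rises to a double bond, and N8-C3 drops from a triple to a double bond, leaving C3 with two double bonds. The new carbon-carbon double bond is drawn cis: the ring on C5 and the methylene carbon C9 on C7 stand on the same side. The comparison is of electronic energies in the gas phase; both levels are run on one set of geometries, from B3LYP-D3(BJ)/def2-SVP; each reaction energy is taken between the reactant and the product, each at its lowest located minimum. From B3LYP-D3(BJ)/def2-SVP to ωB97M-V/def2-TZVP this step's reaction energy goes from -15.2 kcal/mol to -6.5 kcal/mol: a shift of +8.7 kcal/mol. For this class (378 counted steps), shifts run from +2.3 kcal/mol to +8.8 kcal/mol in eight cases of ten, with a median of +5.6 kcal/mol; among those counted, this step lies inside that span. For a further step of this class, add 5.6 kcal/mol to its reaction energy at B3LYP-D3(BJ)/def2-SVP to estimate the one at ωB97M-V/def2-TZVP, give or take 3.3 kcal/mol (how far the span above reaches from its median); what the margin covers is the shift's spread among the counted steps, not the error of either level. For this step the rule yields -15.2 kcal/mol plus 5.6 kcal/mol, that is -9.6 kcal/mol, against -6.5 kcal/mol at ωB97M-V/def2-TZVP; the difference, 3.1 kcal/mol, is inside the margin.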